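Let us start with what the structures show us. On the left of the board we have `CC(C)/[CH:2]=[S+:8]/[O-:7]`, with an isopropyl group on C2 and the oxygen O7 on sulfur S8. Beside it stands `O=C[CH:4]=[CH2:9]`, with a formyl group on C4 and two hydrogens on the terminal carbon C9. We write the whole reaction as `CC(C)/[CH:2]=[S+:8]/[O-:7].O=C[CH:4]=[CH2:9]>>CC(C)[C@H:2]1[S:8][O:7][C@H:4](C=O)[CH2:9]1`. C2-C9 forms and O7-C4 forms, and a ring of five atoms closes.

Now we make our one change, and the alkene becomes `O=C(C(F)(F)F)[CH:4]=[CH2:9]`. The hydrogen of the carbonyl carbon is replaced by a trifluoromethyl group. The varied group as a whole stands on C4, an atom that takes up a new bond, and the new atoms lie one carbon further off.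

What would we say from the drawings alone? The forecaster pictured C2 as the nucleophilic end of its molecule and C9 as the electrophilic position. It reasoned that negative charge would collect on C4 and the carbonyl group. The forecaster reasoned that the trifluoromethyl group would make the trifluoroacetyl group a much stronger acceptor than the formyl group. It argued that this would make the alkene a better electrophile and would stabilize that charge. The forecaster expected the trifluoroacetyl member to have the lower barrier, and it guessed a size for the gap.

Throughout, the level is ωB97M-V/def2-TZVP//B3LYP-D3(BJ)/def2-SVP in the gas phase and the energies are given in electronic energy, unless something else is named; a barrier is counted from the separated molecules. On the ordering of the pair, the blind forecast that the trifluoroacetyl member would have the lower barrier holds: the barrier in electronic energy above the separated molecules at ωB97M-V/def2-TZVP//B3LYP-D3(BJ)/def2-SVP in the gas phase for the formyl member, 16.9 kcal/mol, is higher than that for the trifluoroacetyl member, 15.0 kcal/mol. The blind forecast of 2.5 kcal/mol for the gap by which the trifluoroacetyl member would lie below the other, both barriers taken in electronic energy above the separated molecules at ωB97M-V/def2-TZVP//B3LYP-D3(BJ)/def2-SVP in the gas phase, came out 0.6 kcal/mol too large, which counts as a hit. In the calculation, the barrier in electronic energy above the separated molecules at ωB97M-V/def2-TZVP//B3LYP-D3(BJ)/def2-SVP in the gas phase of the trifluoroacetyl member lies 1.9 kcal/mol below that of the formyl member.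

We go to the transition states now. The changed group stands on C4. The bond to ask about is O7-C4, and then C2-C9, and then the charges on the reacting atoms. For these quantities, the bond orders are of Wiberg's kind, in the IAO basis and the charges are IAO charges, at B3LYP-D3(BJ)/def2-SVP. The two members are about the same in the C2-C9 distance, the O7-C4 distance, the charge on C2, the charge on O7, the charge on C9 and the charge on C4, all at the transition state.

What about the two new bonds within each member? At the transition state of the formyl member, C2-C9 is further along than O7-C4, and C2-C9 is further along than O7-C4 at the transition state of the trifluoroacetyl member. As for the place on the path, the transition state is early in both members.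

Where does the step end? The reaction energy in electronic energy between the separate, relaxed molecules of the two sides at ωB97M-V/def2-TZVP//B3LYP-D3(BJ)/def2-SVP in the gas phase for the formyl member, -34.8 kcal/mol, and that for the trifluoroacetyl member, -33.9 kcal/mol, are about the same.

One more look goes to the level used for the geometries, where the barrier in electronic energy above the separated molecules at B3LYP-D3(BJ)/def2-SVP in the gas phase for the trifluoroacetyl member, 2.5 kcal/mol, is lower than that for the formyl member, 4.6 kcal/mol.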